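What could the forecaster see, and what was hidden from it? It saw the two drawn molecules, the ring they close to, the bonds that change and the question asked. It saw no energy, no distance and no charge. Partner A is `C=C[N:5]=[N+:3]=[N-:6]`, which bears N3, N5 and N6, and partner B is `COC(=O)[C:2]#[C:7]C(F)(F)F`, which bears C2 and C7. The whole reaction is `C=C[N:5]=[N+:3]=[N-:6].COC(=O)[C:2]#[C:7]C(F)(F)F>>C=C[n:5]1[n:3][n:6][c:7](C(F)(F)F)[c:2]1C(=O)OC`. As drawn, N5 carries the vinyl group, N3 is the middle nitrogen and N6 is the chain end. On the other molecule C2 carries the ester group and C7 the trifluoromethyl group. N5-C2 forms and N6-C7 forms, so a five-membered ring is closed in `C=Cn1nnc(C(F)(F)F)c1C(=O)OC`.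

From these drawings the forecaster reasoned toward a barrier. It reasoned that both groups on the alkyne should push its empty orbital down, so that donation from the azide into the alkyne would be the main interaction. The forecaster thought that this should make the climb easier than for a plain alkyne, and it expected the vinyl group to help in the same direction. The forecaster assumed that joining two molecules into one ring would be the main cost in free energy. On the geometry, the forecaster mistook N6 for the better nucleophilic end, which in an azide is the substituted nitrogen, here N5, and it pictured C7 as the carbon that a nucleophile would seek. It therefore expected N6-C7 to be the shorter contact at the saddle point, and it expected N5-C2 to be the longer one. The forecaster concluded that the ring would be taking shape while both contacts were still stretched, so that the transition state should be central.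

What has to be known to test this? To begin with, which orbitals face each other. On that point the gap from the HOMO of partner A to the LUMO of partner B at B3LYP-D3(BJ)/def2-SVP, 4.6 eV, is smaller than the gap from the HOMO of partner B to the LUMO of partner A at B3LYP-D3(BJ)/def2-SVP, 7.3 eV. How much charge then passes between the molecules? Here the charges are IAO charges and the bond orders are of Wiberg's kind, in the IAO basis, at B3LYP-D3(BJ)/def2-SVP. By that count partner A has given up 0.08 e of charge at the transition state.

Next, what separates the atoms at the saddle point? The optimised structure has N5-C2 at 2.17 Å at the transition state. For this contact, the forecast of 2.30 Å for N5-C2 came out 0.13 Å too long, which counts as a hit. The other contact appears as N6-C7 at 2.23 Å. The forecast of 2.15 Å for N6-C7 came out 0.08 Å too short, which counts as a hit. The guess that N6-C7 would be the shorter contact does not hold, however, as N5-C2 is slightly shorter. Where do these distances end? The ring at the finish shows N5-C2 at 1.37 Å at the product end of the path and N6-C7 at 1.35 Å.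

A distance alone says nothing about how much bonding is present, and a bond order is needed for that. Between the two contacts, the bond order of N5-C2 at the transition state, 0.27, and that of N6-C7, 0.25, are about the same. The bonds that give way are found as N3-N6 with a bond order of 2.17 at the transition state and C2-C7 with a bond order of 2.46. How much of the journey is that? The two forming bonds have made 20% of their change in bond order on average. Concerning the place of the saddle point on the path: the blind forecast that the transition state would be central does not hold: the transition state is early.

Only now does the height of the climb come into question, and it needs a convention. Throughout, energies are given in free energy (harmonic, 1 atm) at PBE0-D3(BJ)/def2-TZVP//B3LYP-D3(BJ)/def2-SVP in the gas phase, unless something else is named, and a barrier is counted from the complex of the two partners. What lies at the other side? The ring closure comes with a reaction energy of -68.3 kcal/mol in free energy (harmonic, 1 atm) between the minima at the two ends of the path at PBE0-D3(BJ)/def2-TZVP//B3LYP-D3(BJ)/def2-SVP in the gas phase. Does a surrounding medium matter to the climb? In the continuum treatment, going from the gas phase to a conductor-like polarizable continuum model of acetonitrile at B3LYP-D3(BJ)/def2-SVP, in electronic energy, raises the barrier, counted from the separated molecules, by 1.7 kcal/mol. How much hangs on the functional and the basis? The answer is a spread: keeping the structures of the saddle point and of the minima on both sides as B3LYP-D3(BJ)/def2-SVP gave them, the barrier in free energy (harmonic, 1 atm) above the complex of the two partners in the gas phase is 18.9 kcal/mol at B3LYP-D3(BJ)/def2-SVP, 17.9 kcal/mol at PBE0-D3(BJ)/def2-SVP, 23.3 kcal/mol at ωB97X-D/6-311+G(d,p), 24.7 kcal/mol at ωB97X-D/def2-TZVP and 20.0 kcal/mol at PBE0-D3(BJ)/def2-TZVP. As to the height, the blind forecast of 25.0 kcal/mol for the barrier in free energy (harmonic, 1 atm) above the complex of the two partners at PBE0-D3(BJ)/def2-TZVP//B3LYP-D3(BJ)/def2-SVP in the gas phase came out 5.0 kcal/mol too high.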